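The bromine sits on the central carbon, the one drawn with the positive charge in `[CH2:4]=[CH:7][C+](Br)[CH:3]=[CH2:1]`. That carbon also carries two vinyl arms: C3 with its methylene end C1 on one side, C7 with its methylene end C4 on the other. The two methylene ends are the atoms that meet. The new bond C4-C1 forms between them, C3-C1 and C4-C7 each drop to a single bond, and the bond from the central carbon to C3 rises to a double bond. The product `BrC1=[CH:3][CH2:1][CH2:4][CH+:7]1` is a five-membered ring that keeps the bromine. Its positive charge is drawn on C7.

From the structures one would expect a stretched-out reactant with the two arms pointing apart. The forecaster reasoned that closure would need a curled form with C1 and C4 close together. The barrier should then hold the cost of curling plus the cost of the ring closure itself. The forecaster argued that the bromine should stabilize the open cation and the ring cation alike, which is probably mistaken: in the ring it sits on the middle carbon of the allyl cation, where its lone pairs cannot share the charge. For the whole step, the forecaster reasoned that the new sigma bond would be worth more than the pi bond it replaces. The forecaster expected that gain to outweigh confining the charge to fewer carbons. The new ring should cost next to nothing, and the step should run downhill.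

Time for the calculation. What follows is electronic energy at ωB97M-V/def2-TZVP on geometries from B3LYP-D3(BJ)/def2-SVP in the gas phase wherever nothing else is named, with each barrier counted from the reactant at its lowest located minimum. Closing the ring meets a barrier of 10.7 kcal/mol in electronic energy above the reactant at its lowest located minimum at ωB97M-V/def2-TZVP//B3LYP-D3(BJ)/def2-SVP in the gas phase. The blind forecast of 18.0 kcal/mol for the barrier in electronic energy above the reactant at its lowest located minimum at ωB97M-V/def2-TZVP//B3LYP-D3(BJ)/def2-SVP in the gas phase came out 7.3 kcal/mol too high. For the step as a whole, the calculation finds a -16.9 kcal/mol reaction energy in electronic energy between the separate, relaxed molecules of the two sides at ωB97M-V/def2-TZVP//B3LYP-D3(BJ)/def2-SVP in the gas phase. The blind forecast of -19.0 kcal/mol for the reaction energy in electronic energy between the separate, relaxed molecules of the two sides at ωB97M-V/def2-TZVP//B3LYP-D3(BJ)/def2-SVP in the gas phase came out 2.1 kcal/mol too low.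

Now the starting point of the count. The path has a minimum of its own at its reactant end, and this second zero gives a barrier of 8.8 kcal/mol in electronic energy above the minimum at the reactant end of the path at ωB97M-V/def2-TZVP//B3LYP-D3(BJ)/def2-SVP in the gas phase.

Next, keep the geometries and change the method. With the saddle point and the minima on both sides kept as optimised at B3LYP-D3(BJ)/def2-SVP, the barrier in electronic energy above the reactant at its lowest located minimum in the gas phase comes to 14.1 kcal/mol at B3LYP-D3(BJ)/def2-SVP, 13.5 kcal/mol at B3LYP-D3(BJ)/def2-TZVP, 11.3 kcal/mol at M06-2X/6-31G(d), 11.6 kcal/mol at ωB97X-D/def2-TZVP and 10.7 kcal/mol at ωB97M-V/def2-TZVP. Taken one at a time, going from B3LYP-D3(BJ)/def2-SVP to B3LYP-D3(BJ)/def2-TZVP//B3LYP-D3(BJ)/def2-SVP, in electronic energy in the gas phase, moves the barrier, counted from the reactant at its lowest located minimum, by 0.6 kcal/mol, which counts as about the same. Then, going from B3LYP-D3(BJ)/def2-SVP to M06-2X/6-31G(d)//B3LYP-D3(BJ)/def2-SVP, in electronic energy in the gas phase, lowers the barrier, counted from the reactant at its lowest located minimum, by 2.8 kcal/mol. Going from B3LYP-D3(BJ)/def2-SVP to ωB97X-D/def2-TZVP//B3LYP-D3(BJ)/def2-SVP, in electronic energy in the gas phase, lowers the barrier, counted from the reactant at its lowest located minimum, by 2.5 kcal/mol.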